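On seeing `c1c(ccc2c1oc(cc2C)=O)Oc1c[c:4]([Cl:5])nc2ccccc21.C[S-:6]>>c12ccccc1c(c[c:4](n2)[S:6]C)Oc1cc2c(c(C)cc(=O)o2)cc1.[Cl-:5]`, the forecaster reasoned that C4 should be the activated site. In kind, the step is an attack by an anionic nucleophile on an aromatic carbon that carries a halogen. In the substrate C4 carries Cl5 and is bonded to the ring nitrogen, and the methanethiolate brings S6. Across the step C4-S6 forms and C4-Cl5 breaks.

The forecaster reasoned that negative charge arriving at C4 should flow onto the ring nitrogen and into the fused benzo ring. The forecaster judged chloride a good leaving group and thought the sulfur anion only a moderately strong nucleophile. The forecaster expected the transition state to owe its cost to making the carbon-sulfur bond and disturbing the ring. The forecaster expected C4-Cl5 to be only modestly stretched at the saddle point, and it expected C4-S6 to remain somewhat longer than the bond in the product.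

For the barrier, the forecaster pictured the reactant as an anion held weakly to ring hydrogens. The barrier would have to climb out of that well, and the spread charge at the saddle point should recover only part of the binding. The forecaster assumed that two bound structures would differ by only a slight entropy penalty.

Both energies and geometries are those of a neural network potential, OrbMol v2. The scale is gas-phase free energy (low modes treated after Grimme, 1 atm and 298 K), from the partners' complex. The calculation arrives at a barrier of 14.2 kcal/mol. The blind guess of 13.0 kcal/mol for the barrier lay 1.2 kcal/mol too low. For the step as a whole, the computed value is a reaction energy of -29.2 kcal/mol, from start to end of the path, with the products still together as one complex. The start is one located arrangement of the partners, in one conformer, which need not be the lowest.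

Bond orders (Wiberg) and charges are those of GFN2-xTB. On the sulfur side the optimised structure shows C4-S6 measuring 2.65 Å in the transition state, with a C4-S6 bond order of 0.20. The guess of 2.20 Å for C4-S6 proved 0.45 Å too short. Next comes C4-S6 measuring 1.76 Å at the path's product end. For the bond to chlorine, the computation finds C4-Cl5 measuring 1.74 Å at the reactant end. Beside it stand a C4-Cl5 bond order of 0.94 at the saddle and C4-Cl5 measuring 1.76 Å at the saddle point. The forecast of 1.95 Å for C4-Cl5 ended up 0.19 Å too long. The potential mimics ωB97M-V in def2-TZVPD. The energy of the saddle point was lowered by three tenths of a kcal/mol, to match DFT on like steps.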